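Notes on this one, starting with the groups at the reacting atoms as drawn in `COc1cccc([C:1]#[N+:9][CH-:6][C:7](OC)=[O:4])c1>>COc1cccc(-[c:1]2[o:4][c:7](OC)[cH:6][n:9]2)c1`: a benzene ring sits on C1, with a methoxy group meta to that bond; C6 has one hydrogen; C7 has a second methoxy group. As drawn, from left to right, this step is a ring closure of a C-acyl nitrile ylide to an oxazole. Left side, `CO[C:7](=[O:4])[CH-:6][N+:9]#[C:1]c1cccc(OC)c1`: an open chain in which C1 is triply bonded to N9, N9 has a formal plus charge, C6 has a formal minus charge, and C6 is attached to the ester group, whose carbonyl bond is C7-O4. Right side, `COc1cccc(-[c:1]2[n:9][cH:6][c:7](OC)[o:4]2)c1`: a five-membered ring of C1, O4, C7, C6 and N9, with no formal charges anywhere in the molecule. Left and right are isomers, one molecule on each side. The ring closes through one new bond, C1-O4, which joins the carbonyl oxygen to the carbon at the other end of the chain. O4 is a terminal atom on the left and a ring atom between two carbons on the right. As drawn, no pair of bonded atoms comes apart; the remaining changes are in bond multiplicity. In the Kekulé form of the ring, C7-O4 drops to a single bond, C6-C7 rises to a double bond, and C1-N9 drops from triple to double. The ester group is gone as a group, and the methoxy group on C7 now stands directly on the new ring. Both reaction energies are differences between the reactant and the product, each at its lowest located minimum, product side less reactant side; geometries, harmonic frequencies and energies are all computed at B3LYP-D3(BJ)/def2-SVP in the gas phase; throughout this class one molecule becomes another. The electronic reaction energy of this step, -22.6 kcal/mol, becomes -20.7 kcal/mol with zero-point energy: the correction amounts to +1.9 kcal/mol. The correction is a change in zero-point energy, the energy that every vibration keeps even at absolute zero: no molecule is gained or lost here, so the correction reflects stiffer or softer vibrations, not more or fewer of them. Class aside, over 17,607 computed steps in which one molecule becomes another, none larger than 26 non-hydrogen atoms, the corrections centre on a median of 0.0 kcal/mol, with four in five between -0.9 kcal/mol and +1.9 kcal/mol; a step of an unknown class can go by the rule by the count of molecules: its electronic reaction energy alone, with a margin of 1.9 kcal/mol. For the 54 steps counted in this class alone the correction has a median of +2.2 kcal/mol and spans +1.8 kcal/mol to +2.5 kcal/mol in four cases of five; this step's own correction lies inside that range. The class's own rule puts the reaction energy with zero-point energy of a further step of the class at its electronic reaction energy plus 2.2 kcal/mol, margin 0.4 kcal/mol (how far that range reaches from its median: at least four in five of the counted steps stay within that margin); a margin here is on the correction alone, not on the reaction energy's own accuracy. On this step the rule by the count of molecules adds nothing: -22.6 kcal/mol against -20.7 kcal/mol computed, 1.9 kcal/mol apart, inside the count's margin of 1.9 kcal/mol. The class's rule, worked likewise: -22.6 kcal/mol plus 2.2 kcal/mol gives -20.4 kcal/mol, and that lies 0.3 kcal/mol from the computed -20.7 kcal/mol, inside the class's margin of 0.4 kcal/mol; the nearer estimate is the class's.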